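Question: how high is the barrier on the way to `CC(C)(C)[C@@H:6]1[O:8][C:2](=O)[C@H:4]1Cl`, and what does the saddle point on that path look like?

On seeing the structures, the forecaster thought of a cycloaddition in which two pi systems would close a four-membered ring. It reasoned that C2 should be strongly electrophilic, with density pulled toward the carbonyl oxygen and with the chlorine on C4 adding its inductive pull. The forecaster judged O8 to be the nucleophilic end of the aldehyde. It expected C2-O8 to lead, with C4 swinging toward C6 only afterwards. The forecaster reasoned that the chlorine should lower the barrier relative to the parent ketene, but that an uncatalysed closure of this kind would still be slow. It argued that these points should fix its figure for the barrier, counted from the prereaction complex. The forecaster expected the leading carbon-oxygen bond to be well advanced at the saddle point and the trailing carbon-carbon bond to stay long. It concluded that the saddle point should be central once the two bonds were averaged.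

Now the structures themselves. Partner A is `O=[C:2]=[CH:4]Cl`, which bears C2 and C4, and partner B is `CC(C)(C)[CH:6]=[O:8]`, which bears C6 and O8. Two bonds form, C4-C6 and C2-O8. C4-C2 and C6-O8 each drop to a single bond. The chlorine stays on C4, the tert-butyl group stays on C6, and C2 keeps its carbonyl oxygen.

How far apart are the reacting atoms at the saddle point? The optimised structure has C4-C6 measuring 2.42 Å at the transition state. The forecast of 2.35 Å for C4-C6 was 0.07 Å too short, which counts as a hit. The other new contact comes out as C2-O8 measuring 1.69 Å. The forecast of 1.75 Å for C2-O8 was 0.06 Å too long, which counts as a hit. For comparison, the closed ring has C4-C6 measuring 1.54 Å at the product end of the path and C2-O8 measuring 1.37 Å.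

Lengths alone leave open how much bonding exists at that point, so bond orders are the next thing to ask for. The charges are IAO charges and the bond orders are of Wiberg's kind, in the IAO basis, at B3LYP-D3(BJ)/def2-SVP. Among the new contacts, the bond order of C4-C6 at the transition state, 0.26, is smaller than that of C2-O8, 0.52. The other two changing bonds show C4-C2 with a bond order of 1.36 at the transition state and C6-O8 with a bond order of 1.43. Measured against the whole path, C4-C6 has made 27% of its change in bond order, and C2-O8 has made 47% of its change in bond order. On average the two forming bonds stand at 37% of their change in bond order. On where the saddle point stands along the path, the blind forecast that the transition state would be central does not hold: the saddle point is early.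

Which way does charge flow between the two molecules? In the calculation, partner A has taken up 0.12 e of charge at the transition state, and partner B has given up 0.12 e of charge at the transition state. The frontier orbitals come next. Partner A has the HOMO of partner A at -6.6 eV at B3LYP-D3(BJ)/def2-SVP and the LUMO of partner A at -2.2 eV at B3LYP-D3(BJ)/def2-SVP. Partner B has the HOMO of partner B at -6.9 eV at B3LYP-D3(BJ)/def2-SVP and the LUMO of partner B at -0.7 eV at B3LYP-D3(BJ)/def2-SVP. Across the two pairings, the gap from the HOMO of partner A to the LUMO of partner B at B3LYP-D3(BJ)/def2-SVP, 5.9 eV, is larger than the gap from the HOMO of partner B to the LUMO of partner A at B3LYP-D3(BJ)/def2-SVP, 4.7 eV.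

Energy is the remaining question, and its convention comes here: barriers are counted from the complex of the two partners; unless something else is named they are given in electronic energy, in the gas phase, at ωB97M-V/def2-TZVP//B3LYP-D3(BJ)/def2-SVP. What does it cost to bring each molecule into its saddle-point shape? On that cost, the electronic distortion energy of partner A at B3LYP-D3(BJ)/def2-SVP in the gas phase, 20.9 kcal/mol, is larger than that of partner B, 5.4 kcal/mol. With the energies of the geometry optimisation, the calculation has a barrier in electronic energy above the complex of the two partners at B3LYP-D3(BJ)/def2-SVP in the gas phase that comes to 19.5 kcal/mol. In the balance of the step, the 20.9 kcal/mol of electronic energy to distort partner A, the 5.4 kcal/mol of electronic energy to distort partner B and the electronic interaction energy of -14.6 kcal/mol between them add up to the barrier of 11.7 kcal/mol in electronic energy above the separated molecules at B3LYP-D3(BJ)/def2-SVP in the gas phase. Keep basis-set superposition in mind: with a double-zeta basis, partners that sit close use each other's basis functions, so the complex and the saddle point both come out a few kcal/mol too low relative to the separated molecules.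

The medium is the next thing to try. Going from the gas phase to the SMD (solvation model based on density) continuum model of acetonitrile at B3LYP-D3(BJ)/def2-SVP, in electronic energy, lowers the barrier, counted from the separated molecules, by 2.1 kcal/mol. A further case: going from the gas phase to the SMD (solvation model based on density) continuum model of toluene at B3LYP-D3(BJ)/def2-SVP, in electronic energy, moves the barrier, counted from the separated molecules, by 0.8 kcal/mol, which counts as about the same.

Beyond the saddle point lies the ring product. The path runs in one stage, with a reaction energy in electronic energy between the minima at the two ends of the path at ωB97M-V/def2-TZVP//B3LYP-D3(BJ)/def2-SVP in the gas phase that comes to -32.9 kcal/mol.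

The height of the barrier itself closes the answer. The calculation arrives at a barrier in electronic energy above the complex of the two partners at ωB97M-V/def2-TZVP//B3LYP-D3(BJ)/def2-SVP in the gas phase that comes to 21.7 kcal/mol. The blind forecast of 28.0 kcal/mol for the barrier in electronic energy above the complex of the two partners at ωB97M-V/def2-TZVP//B3LYP-D3(BJ)/def2-SVP in the gas phase was 6.3 kcal/mol too high.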